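Which bonds change in the step `c1ccc(C/[CH:3]=[CH:9]\[O:6][CH2:2][C:4]#[CH:5])cc1>>c1ccc(C[C@@H:3]([CH:5]=[C:4]=[CH2:2])[CH:9]=[O:6])cc1`, and how high is its barrier?

C3 carries the benzyl group and is double-bonded to C9. C9 bears one hydrogen and is joined to O6. O6 is joined to the methylene carbon C2, and C2 is joined to C4, the inner carbon of a terminal alkyne whose outer carbon is C5. Two bonds are drawn as new or lost: C3-C5 forms and O6-C2 breaks. C9-O6 rises to a double bond, C3-C9 drops to a single bond, and C2-C4 rises to a double bond. In the product as drawn, C4 carries double bonds to both C2 and C5, and the benzyl group is still on C3.

The step drawn here, read from left to right, is a propargyl Claisen-type [3,3]-sigmatropic rearrangement to an allene.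

The forecaster reasoned that C3, C9, O6, C2, C4 and C5 would form one cyclic array of six atoms. It reasoned that the path would run in one stage through a single transition state with no intermediate. The forecaster thought that the alkyne end at C5 would be costlier to move than an allyl group. It reasoned that the strong carbonyl bond would make the step clearly downhill, and that this would lower the barrier. The forecaster judged the barrier from an aliphatic baseline plus an addition for the alkyne distortion. The forecaster expected O6-C2 to change before C3-C5, since the oxygen lone pair should polarize the process. The forecaster judged that both bonds would stand roughly halfway at the transition state, so it expected that point to be central.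

Now the calculation: what follows is electronic energy at B3LYP-D3(BJ)/def2-SVP in the gas phase wherever nothing else is named, with each barrier counted from the minimum at the reactant end of the path. How many stages does the path have? The blind forecast that the path would run in one stage holds: the path has a single stage. The charges are IAO charges and the bond orders are of Wiberg's kind, in the IAO basis.

Where does the transition state lie? The transition state comes at 39% of the stretch of the path in which the bonds change. The bonds to look at are C3-C5 and O6-C2: at 39% of the stretch of the path in which the bonds change the electronic energy at B3LYP-D3(BJ)/def2-SVP in the gas phase is 27.4 kcal/mol above the minimum at the reactant end of the path, with C3-C5 at 2.26 Å (bond order 0.30), O6-C2 at 1.82 Å (0.51).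

For the height of the barrier, the calculation gives a 31.8 kcal/mol barrier in electronic energy above the minimum at the reactant end of the path at ωB97M-V/def2-TZVP//B3LYP-D3(BJ)/def2-SVP in the gas phase. On the path itself the climb comes out as a 27.4 kcal/mol barrier in electronic energy above the minimum at the reactant end of the path at B3LYP-D3(BJ)/def2-SVP in the gas phase. The blind forecast of 29.0 kcal/mol for the barrier in electronic energy above the minimum at the reactant end of the path at B3LYP-D3(BJ)/def2-SVP in the gas phase was 1.6 kcal/mol too high, which counts as a hit. As for the position of this saddle point, the blind forecast that the transition state would be central does not hold: the two forming and breaking bonds have made 38% of their change in bond order at the transition state, on average: by that measure (under 40% early, over 60% late) it is early; where it lies on the way, in per cent of the stretch, is another measure.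

Do O6-C2 and C3-C5 change together or one after the other? The blind forecast that O6-C2 would change before C3-C5 along the path has the numbers leaning its way: the bond orders at the transition state put O6-C2 ahead, though the lead is not wide enough on every measure for a firm call.

Then C3-C5 and O6-C2 are the bonds to read again: at 99% of the stretch of the path in which the bonds change the electronic energy at B3LYP-D3(BJ)/def2-SVP in the gas phase is 7.7 kcal/mol below the minimum at the reactant end of the path, with C3-C5 at 1.58 Å (bond order 0.92), O6-C2 at 2.41 Å (0.04). The point at 99% of that stretch is not the path's end: its energy stands 16.6 kcal/mol above the minimum at the product end of the path. The calculation finds a reaction energy in electronic energy between the minima at the two ends of the path at B3LYP-D3(BJ)/def2-SVP in the gas phase that comes to -24.3 kcal/mol.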